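The question is which bonds change when the bicyclic compound on the left of `C[C@@:2]12[N:5]=[N:7][C@@H:1]([N:3]=[N:10]1)[C:6](C)=[CH:4]2>>C[c:2]1[n:5][n:7][cH:1][c:6](C)[cH:4]1.[N:3]#[N:10]` gives the two molecules on the right, and how the step stands among its kind. The bridgehead C2 carries a methyl group and the bridgehead C1 a hydrogen; C6, next to C1, carries a second methyl group, and C4, next to C2, a hydrogen. Each of N3 and N10 is bonded only to the other and to one bridgehead.

As drawn, from left to right, this step is a retro-Diels-Alder loss of dinitrogen from the bicyclic adduct of an azine and an alkyne.

The left side, `C[C@@:2]12[N:5]=[N:7][C@@H:1]([N:3]=[N:10]1)[C:6](C)=[CH:4]2`, is one molecule in which three bridges of two atoms each link C2 and C1: N5 and N7 joined by a double bond, N10 and N3 joined by a double bond, and C4 and C6 joined by a double bond. The right side holds two molecules. One is `C[c:2]1[n:5][n:7][cH:1][c:6](C)[cH:4]1`, a dimethylpyridazine, the six-membered ring that remains once the bridge of N3 and N10 is gone, with N5 and N7 adjacent in it. The other is dinitrogen, `[N:3]#[N:10]`, made of N3 and N10. Two bonds break, C2-N10 and N3-C1. No pair of atoms is newly bonded on the product side. N10-N3 rises to a triple bond, and N7-N5 drops to a single bond. C2-N5, C1-N7, C2-C4 and C1-C6 gain double-bond character.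

By reaction energy is meant the difference between the separate, relaxed molecules of the two sides; one set of geometries, optimised at B3LYP-D3(BJ)/def2-SVP, serves both levels; electronic energies in the gas phase are used throughout. From M06-2X/def2-TZVP to ωB97M-V/def2-TZVP this step's reaction energy goes from -63.0 kcal/mol to -61.2 kcal/mol: the reaction energy shifts by +1.8 kcal/mol. For this class (54 counted steps), the same change of level shifts the reaction energy by +2.0 kcal/mol in the median, by +1.7 kcal/mol to +2.2 kcal/mol in eight of ten; this step, one of those counted, lies inside that span. For a further step of this class, add 2.0 kcal/mol to the value at M06-2X/def2-TZVP, and the result estimates that step's reaction energy at ωB97M-V/def2-TZVP, give or take 0.3 kcal/mol, as far as that span reaches from the median; that margin is on the change of level alone. This step by the rule: -63.0 kcal/mol plus 2.0 kcal/mol comes to -61.0 kcal/mol, against -61.2 kcal/mol at ωB97M-V/def2-TZVP; the difference, 0.2 kcal/mol, is inside the margin; taken over unchanged, the value at M06-2X/def2-TZVP would lie 1.8 kcal/mol from the one at ωB97M-V/def2-TZVP.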